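`O=c1o[cH:8][cH:1][cH:5][c:7]1F.[CH:9]#[CH:2]>>O=C1O[C@H:8]2[CH:1]=[CH:5][C@:7]1(F)[CH:9]=[CH:2]2`

`O=c1o[cH:8][cH:1][cH:5][c:7]1F.O=[N+]([O-])c1ccc([C:9]#[CH:2])cc1>>O=C1O[C@@H:8]2[CH:1]=[CH:5][C@@:7]1(F)[C:9](c1ccc([N+](=O)[O-])cc1)=[CH:2]2`

Taken from left to right as drawn, the one reaction is a Diels-Alder reaction of a 2-pyrone with an alkyne and so is the other.

What stays the same in the hydrogen member and the 4-nitrophenyl member is the pyrone on the left-hand side: a six-membered ring of five carbons and one oxygen, with the carbonyl carbon between the ring oxygen and C7. C7 carries the fluorine, C8 is the ring carbon on the oxygen, and C1 and C5 link C8 to C7. The other left-hand molecule is an alkyne, C9 triple-bonded to C2, with a hydrogen on C2 in both reactions. The right-hand side of each is one bicyclic lactone. Two bonds are new there: C7-C9 and C8-C2. No bond breaks as drawn. C9-C2 is a double bond on the right-hand side. C7-C5 drops to a single bond, C1-C8 drops to a single bond, and C5-C1 rises to a double bond. The ring of six carbons C7, C5, C1, C8, C2 and C9 is new, and the carbonyl carbon and ring oxygen now bridge C7 and C8.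

The one group that differs sits on C9, an atom whose bonds change. In the hydrogen member it is a hydrogen, on the alkyne end on the left-hand side and on the new double bond on the right-hand side. In the 4-nitrophenyl member it is a benzene ring joined to C9 by one of its carbons, with the nitro group para to that carbon. On the right-hand side that ring is on C9, which is now bonded to C7 and next to C2.

The level B3LYP-D3(BJ)/def2-SVP and electronic energy are common to the four reaction energies; in the solvent model no structure is relaxed again: reactants and products stand as optimised in the gas phase; right-hand side less left-hand side, taken between the separate, relaxed molecules of the two sides: that is either member's reaction energy; reaction energies are ranked with their signs, the more negative being the lower, and not ranked at 1.0 kcal/mol or less apart. In the gas phase the reaction energy of the hydrogen member is -38.7 kcal/mol and that of the 4-nitrophenyl member -37.4 kcal/mol; the hydrogen member's reaction energy is the lower of the two, by 1.3 kcal/mol. Taken in a conductor-like polarizable continuum model of toluene, the reaction energy is -37.6 kcal/mol in the hydrogen member's case and -36.7 kcal/mol in the 4-nitrophenyl member's: a difference of 0.9 kcal/mol, too close to call. The difference, the 4-nitrophenyl member's reaction energy less the hydrogen member's, is what a formal exchange would cost or give: the 4-nitrophenyl member's reaction forwards together with the hydrogen member's backwards. As the medium changes, the hydrogen member's reaction energy shifts by +1.1 kcal/mol, the 4-nitrophenyl member's by +0.7 kcal/mol; the difference was +1.3 kcal/mol and becomes +0.9 kcal/mol: a change of 0.4 kcal/mol. From 315 reactions of this class 533 pairs were formed and counted: this change of medium shifts a reaction energy by 1.1 kcal/mol and the difference within a pair by 0.3 kcal/mol, median sizes; in eight pairs out of ten the difference changes by at most 0.5 kcal/mol; a lower member can be named in the gas phase in 414 pairs: in the conductor-like model of toluene the same member is lower in 395, the other in none, and the call is too close in 19; this pair was itself counted. Looking ahead to the next pair of this class, carry the difference in the gas phase over unchanged; eight times out of ten the difference in the conductor-like model of toluene lies within 0.5 kcal/mol of that; of the 414 ranked pairs the ranking survives in 395; the 0.3 kcal/mol of a difference compares with 1.1 kcal/mol for a reaction energy on its own: at least double; whether the continuum model is right in itself, these counts do not say. The rule, applied to this pair, misses by 0.4 kcal/mol, within the 0.5 kcal/mol allowed; in the gas phase the lower reaction energy belongs to the hydrogen member; in the conductor-like model of toluene the call is too close.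

How often such an estimate holds was counted on some computed cases of the class; for further cases it may hold less often.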